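`C[CH:1]([O:4]N)[CH2:9][CH:7]=O`

Four atoms make up the ring in which the bonds change at the saddle point: C1, O4, C7 and C9. In the reactant `C[CH:1]([O:4]N)[CH2:9][CH:7]=O` the carbon C1 carries a methyl group, the aminooxy oxygen O4 and the methylene carbon C9, and C9 in turn is joined to the aldehyde carbon C7. O4 and C7 are thus separated by two carbon atoms and share no bond. The products are `C[CH:1]=[CH2:9]` and `N[O:4][CH:7]=O`. Reading the one set of structures against the other names every change. C7-O4 forms, and the aldehyde carbon thereby becomes the carbonyl carbon of a formate ester of hydroxylamine. C9-C7 breaks, which releases the formyl group from the carbon chain. C1-O4 breaks, which releases the oxygen from its old carbon. C1-C9 rises to a double bond and is the alkene bond of the three-carbon product. In sum the oxygen and the formyl group, neighbours on adjacent carbons, leave as one molecule, and the whole reaction reads `C[CH:1]([O:4]N)[CH2:9][CH:7]=O>>C[CH:1]=[CH2:9].N[O:4][CH:7]=O`.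

The saddle point and the minima on both sides of it were optimised at B3LYP-D3(BJ)/def2-SVP in the gas phase; every other level enters as a single point on these structures. Two bonds are given up and one new bond is made in a ring of four. How high is the barrier of such a step, and how does the number depend on the level at which it is evaluated? Is the dispersion term visible in it? As to conventions, what follows is electronic energy at B3LYP-D3(BJ)/def2-SVP in the gas phase wherever nothing else is named, with each barrier counted from the minimum at the reactant end of the path.

For the height of the step across all four levels, keeping the structures of the saddle point and of the minima on both sides as B3LYP-D3(BJ)/def2-SVP gave them, the barrier in electronic energy above the minimum at the reactant end of the path in the gas phase is 54.2 kcal/mol at B3LYP-D3(BJ)/def2-SVP, 54.3 kcal/mol at B3LYP/def2-SVP, 59.8 kcal/mol at M06-2X/def2-TZVP and 57.9 kcal/mol at ωB97M-V/def2-TZVP.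

The two fragments stay side by side in the minimum at the product end, and the balance of the step is a question of its own. The geometry's own level yields a 5.3 kcal/mol reaction energy in electronic energy between the minima at the two ends of the path at B3LYP-D3(BJ)/def2-SVP in the gas phase. Leaving the dispersion term out, the result is a 3.7 kcal/mol reaction energy in electronic energy between the minima at the two ends of the path at B3LYP/def2-SVP//B3LYP-D3(BJ)/def2-SVP in the gas phase. The next level in the series returns a 5.9 kcal/mol reaction energy in electronic energy between the minima at the two ends of the path at M06-2X/def2-TZVP//B3LYP-D3(BJ)/def2-SVP in the gas phase. The last one returns a 5.7 kcal/mol reaction energy in electronic energy between the minima at the two ends of the path at ωB97M-V/def2-TZVP//B3LYP-D3(BJ)/def2-SVP in the gas phase.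

There remain the differences against the geometry's own level, in the same order. As for dispersion, at B3LYP-D3(BJ)/def2-SVP, in electronic energy, the D3(BJ) dispersion term moves the barrier, counted from the minimum at the reactant end of the path, by 0.1 kcal/mol, which counts as about the same. Next, going from B3LYP-D3(BJ)/def2-SVP to M06-2X/def2-TZVP//B3LYP-D3(BJ)/def2-SVP, in electronic energy in the gas phase, raises the barrier, counted from the minimum at the reactant end of the path, by 5.6 kcal/mol. Finally, going from B3LYP-D3(BJ)/def2-SVP to ωB97M-V/def2-TZVP//B3LYP-D3(BJ)/def2-SVP, in electronic energy in the gas phase, raises the barrier, counted from the minimum at the reactant end of the path, by 3.7 kcal/mol.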